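How high is the barrier of this step, when one and the same saddle point can be quoted as several different numbers?

Let us start from what is drawn: `CC/[N:9]=[C:7](\C)[N:6](C)[C:3](=O)c1ccoc1>>CC[N:9](/[C:7](C)=[N:6]/C)[C:3](=O)c1ccoc1`. On the left, the carbonyl carbon C3 carries a furan ring and is bonded to N6, which also bears a methyl group. N6 is bonded to C7, which bears a methyl group of its own and is double bonded to N9, and N9 bears an ethyl group. As drawn, from left to right, this step is a 1,3-shift of an acyl group between the two nitrogens of an amidine. Reading across the arrow, C3-N9 forms and C3-N6 breaks, N6-C7 rises to a double bond, and C7-N9 drops to a single bond.

What would one expect from the structures alone? The forecaster pictured C3 bridged between N6 and N9 across C7. It reasoned that N9 would attack C3 as the old bond to N6 stretched. It expected the cost to come from that cyclic geometry and from weakening the link between C3 and N6. The forecaster judged that N9 would be a good nucleophile, which should trim the barrier slightly. For the balance of the step, the forecaster reasoned that putting the acyl group on the ethyl-bearing nitrogen would cost a little near the carbonyl and the methyl on C7. It thought that the methyl-bearing imine nitrogen would give almost nothing back. The forecaster concluded that the step would be close to balanced and very slightly uphill.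

Now we need a convention: unless something else is named, an energy here is an electronic energy at ωB97M-V/def2-TZVP on geometries from B3LYP-D3(BJ)/def2-SVP in the gas phase, and a barrier is counted from the reactant at its lowest located minimum. On that footing, the calculation places the saddle point at a barrier of 30.1 kcal/mol in electronic energy above the reactant at its lowest located minimum at ωB97M-V/def2-TZVP//B3LYP-D3(BJ)/def2-SVP in the gas phase. The blind forecast of 30.0 kcal/mol for the barrier in electronic energy above the reactant at its lowest located minimum at ωB97M-V/def2-TZVP//B3LYP-D3(BJ)/def2-SVP in the gas phase lies 0.1 kcal/mol under the calculated value and counts as a hit.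

That bare electronic energy is the first rung of a ladder. The next rung is a barrier of 28.4 kcal/mol in electronic energy with zero-point energy above the reactant at its lowest located minimum at ωB97M-V/def2-TZVP//B3LYP-D3(BJ)/def2-SVP in the gas phase. Then stands a barrier of 28.5 kcal/mol in enthalpy above the reactant at its lowest located minimum at ωB97M-V/def2-TZVP//B3LYP-D3(BJ)/def2-SVP in the gas phase. Free energy comes next, with a barrier of 27.8 kcal/mol in free energy (harmonic, 1 atm) above the reactant at its lowest located minimum at ωB97M-V/def2-TZVP//B3LYP-D3(BJ)/def2-SVP in the gas phase. As a shift, going from electronic energy to free energy (harmonic, 1 atm) at B3LYP-D3(BJ)/def2-SVP in the gas phase lowers the barrier, counted from the reactant at its lowest located minimum, by 2.3 kcal/mol.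

Grimme's treatment gives each vibration an entropy between that of a harmonic oscillator and that of a free rotor, closer to the rotor the softer the vibration, while zero-point energy and enthalpy stay harmonic. With it the climb comes to a barrier of 28.2 kcal/mol in free energy (low modes after Grimme, 1 atm) above the reactant at its lowest located minimum at ωB97M-V/def2-TZVP//B3LYP-D3(BJ)/def2-SVP in the gas phase. The standard state is the last thing on this ladder, with a barrier of 27.8 kcal/mol in free energy (harmonic, 1 M) above the reactant at its lowest located minimum at ωB97M-V/def2-TZVP//B3LYP-D3(BJ)/def2-SVP in the gas phase and a barrier of 28.2 kcal/mol in free energy (low modes after Grimme, 1 M) above the reactant at its lowest located minimum at ωB97M-V/def2-TZVP//B3LYP-D3(BJ)/def2-SVP in the gas phase.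

The count also needs a starting point, and the minimum at the reactant end of the path is one of its own. From there the calculation has a barrier of 27.8 kcal/mol in electronic energy above the minimum at the reactant end of the path at ωB97M-V/def2-TZVP//B3LYP-D3(BJ)/def2-SVP in the gas phase.

Now for where the step leads. The path ends on a reaction energy in electronic energy between the minima at the two ends of the path at ωB97M-V/def2-TZVP//B3LYP-D3(BJ)/def2-SVP in the gas phase that comes to -1.1 kcal/mol. The same path also carries a reaction energy in electronic energy between the minima at the two ends of the path at B3LYP-D3(BJ)/def2-SVP in the gas phase that comes to -1.0 kcal/mol. The relaxed molecules show a reaction energy in electronic energy between the separate, relaxed molecules of the two sides at ωB97M-V/def2-TZVP//B3LYP-D3(BJ)/def2-SVP in the gas phase that comes to -0.6 kcal/mol. The blind forecast of 0.5 kcal/mol for the reaction energy in electronic energy between the separate, relaxed molecules of the two sides at ωB97M-V/def2-TZVP//B3LYP-D3(BJ)/def2-SVP in the gas phase lies 1.1 kcal/mol over the calculated value and counts as a hit.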